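`N#CC[C@H:7]([F:4])[CH2:8][SiH3:5]`

Let us start with what sits where on the board. C7 carries F4 and, as its other substituent, a methylene carbon that bears the cyano group. C8, the neighbour of C7, is a methylene end that carries the silyl group, with Si5 as its silicon. The carbon bearing the cyano group is not one of the reacting atoms. Fluorine and silicon therefore stand on neighbouring carbons, and four atoms carry all the drawn changes: C7, C8, Si5 and F4.

We write the step as `N#CC[C@H:7]([F:4])[CH2:8][SiH3:5]>>N#CC[CH:7]=[CH2:8].[F:4][SiH3:5]`. Reading the two sides against each other, Si5-F4 forms, Si5-C8 breaks, C7-F4 breaks, and C8-C7 rises to a double bond.

The step drawn here, read from left to right, is a four-centre beta-elimination of a 2-substituted ethylsilane.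

What would one think from these structures alone? The forecaster reasoned that silicon would readily take up a fifth ligand. It expected F4 to swing toward Si5 as C7-F4 stretched. The forecaster concluded that C7-F4 would change before Si5-F4. The path was expected to run in two stages, with fluorine passing to silicon and the silyl group then leaving C8. The transition state should be central, roughly midway between reactant and product. The forecaster reasoned that a carbon-fluorine bond would be hard to stretch, and it thought that the hypervalency of silicon would pull the barrier down.

Let us set that aside and turn to the calculation, walking along the path. For the energies, barriers are counted from the minimum at the reactant end of the path; unless something else is named they are given in electronic energy, in the gas phase, at B3LYP-D3(BJ)/def2-SVP. Bond orders are Wiberg bond orders in the IAO basis.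

Around Si5 and F4 we find that at 50% of the stretch of the path in which the bonds change the electronic energy at B3LYP-D3(BJ)/def2-SVP in the gas phase is 36.9 kcal/mol above the minimum at the reactant end of the path, with Si5-F4 at 1.88 Å (bond order 0.35), Si5-C8 at 2.13 Å (0.53), C7-F4 at 1.87 Å (0.33).

Where does the transition state lie? The transition state lies at 51% of the stretch of the path in which the bonds change. The blind forecast that the transition state would be central holds: the three forming and breaking bonds have made 53% of their change in bond order at the transition state, on average: by that measure (under 40% early, over 60% late) it is central; where it lies on the way, in per cent of the stretch, is another measure.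

How high is the climb? The calculation gives a barrier of 34.6 kcal/mol in electronic energy above the minimum at the reactant end of the path at ωB97M-V/def2-TZVP//B3LYP-D3(BJ)/def2-SVP in the gas phase. Beside it, on the path itself, stands a barrier of 37.0 kcal/mol in electronic energy above the minimum at the reactant end of the path at B3LYP-D3(BJ)/def2-SVP in the gas phase. The blind forecast of 30.0 kcal/mol for the barrier in electronic energy above the minimum at the reactant end of the path at B3LYP-D3(BJ)/def2-SVP in the gas phase was 7.0 kcal/mol too low.

In what sequence do the bonds change? C7-F4 is half changed at 44% of the stretch of the path in which the bonds change; Si5-F4 is half changed at 50% of that stretch; Si5-C8 is half changed at 54% of that stretch. Turning to the two bonds that break, we see that C7-F4 is further along than Si5-C8 at the transition state. On the sequence of C7-F4 and Si5-F4, the blind forecast that C7-F4 would change before Si5-F4 along the path has the numbers leaning in its favour: they put C7-F4 ahead, though not by enough on every measure for a firm call.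

And the shape of the whole path? The forecast that the path would run in two stages does not hold: the path runs in one stage.

We stay with Si5-C8 and C7-F4, and at 100% of the stretch of the path in which the bonds change the electronic energy at B3LYP-D3(BJ)/def2-SVP in the gas phase is 5.7 kcal/mol above the minimum at the reactant end of the path, with Si5-F4 at 1.65 Å (bond order 0.66), Si5-C8 at 2.67 Å (0.08), C7-F4 at 2.35 Å (0.02).

At 100% of that stretch the path is not yet at its end: the energy there lies 16.5 kcal/mol above the minimum at the product end of the path. Overall the step has a -10.8 kcal/mol reaction energy in electronic energy between the minima at the two ends of the path at B3LYP-D3(BJ)/def2-SVP in the gas phase.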